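Look at the board with me: `CC(=O)[N-:3][N+:8](C)=[CH2:5].C[C:9](C=O)=[CH2:1]>>CC(=O)[N:3]1[N:8](C)[CH2:5][CH2:1][C@:9]1(C)C=O`. A forecaster who sees only these structures would think first of the aldehyde group on C9, which should draw electron density toward itself and leave the end carbon C1 as the electrophilic site. As drawn, from left to right, this step is a 1,3-dipolar cycloaddition of an azomethine imine to an alkene. Partner A is `[CH2:5]=[N+:8](C)[N-:3]C(C)=O`, which bears N3, C5 and N8, and partner B is `[CH2:1]=[C:9](C)C=O`, which bears C1 and C9. The product `CC(=O)[N:3]1[N:8](C)[CH2:5][CH2:1][C@:9]1(C)C=O` holds a five-membered ring. What must change on the way there? Two bonds form, C5-C1 and N3-C9. C5-N8 drops to a single bond, and C1-C9 drops to a single bond.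

Now you follow the forecaster a little further. Which end of partner A should attack C1? The forecaster reasoned that the acetyl group on N3 would spread out the negative charge on that nitrogen and temper it. It mistakenly concluded that the carbon end C5 should be the nucleophilic terminus, which in an azomethine imine is the end nitrogen N3, and it expected C5-C1 to be clearly the shorter bond at the transition state. And the other bond? You can read off the drawing that C9 carries a methyl group and a formyl group. The forecaster argued that a carbon on its way to quaternary should bond reluctantly, and it expected N3-C9 to stay at a long separation. How high should the climb be? The forecaster assumed that the acyl group stabilised the dipole and that the formyl group activated the alkene, and it reasoned that the barrier should stay below that of unactivated partners. Where on the path should the saddle point sit? The forecaster pictured both new bonds still long against their final lengths, so the transition state should come early.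

Now open the calculation, and take the height of the climb. Keep in mind that the saddle point treated here has the endo shape, with the aldehyde carbonyl group s-cis to the reacting C1-C9 double bond. What follows is electronic energy at ωB97M-V/def2-TZVP on geometries from B3LYP-D3(BJ)/def2-SVP in the gas phase, with each barrier counted from the separated molecules, wherever nothing else is named. One set of structures, the saddle point and the minima on both sides as optimised at B3LYP-D3(BJ)/def2-SVP, gives a barrier in electronic energy above the separated molecules in the gas phase of 5.9 kcal/mol at M06-2X/6-311+G(d,p), 8.1 kcal/mol at M06-2X/def2-TZVP, 8.3 kcal/mol at ωB97X-D/def2-TZVP and 8.1 kcal/mol at ωB97M-V/def2-TZVP. The blind forecast of 13.5 kcal/mol for the barrier in electronic energy above the separated molecules at ωB97M-V/def2-TZVP//B3LYP-D3(BJ)/def2-SVP in the gas phase proved 5.4 kcal/mol too high.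

What goes into that climb? Look at the frontier orbitals of the separated molecules for a moment: the gap from the HOMO of partner B to the LUMO of partner A at B3LYP-D3(BJ)/def2-SVP, 5.4 eV, is larger than the gap from the HOMO of partner A to the LUMO of partner B at B3LYP-D3(BJ)/def2-SVP, 4.2 eV. The saddle point then asks for 12.3 kcal/mol of electronic energy to distort partner A into its transition-state shape at B3LYP-D3(BJ)/def2-SVP in the gas phase. The other molecule asks for 9.4 kcal/mol of electronic energy to distort partner B into its transition-state shape at B3LYP-D3(BJ)/def2-SVP in the gas phase. Set against that bill, the calculation has an electronic interaction energy of -21.0 kcal/mol between the two distorted partners at the transition state at B3LYP-D3(BJ)/def2-SVP in the gas phase. Past the saddle point, the step ends with a reaction energy of -45.0 kcal/mol between the separate, relaxed molecules of the two sides, in electronic energy at ωB97M-V/def2-TZVP//B3LYP-D3(BJ)/def2-SVP in the gas phase.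

Now turn to the geometry. The saddle point carries a single imaginary frequency of 291i cm-1. You measure the carbon-carbon contact there and find C5-C1 at 2.11 Å at the transition state. The forecast of 2.18 Å for C5-C1 proved 0.07 Å too long, which counts as a hit. What about the contact at C9? The same structure has N3-C9 at 2.52 Å. The forecast of 2.55 Å for N3-C9 proved 0.03 Å too long, which counts as a hit. Follow the path on to its end and you reach C5-C1 at 1.54 Å at the product end of the path, with N3-C9 at 1.48 Å.

How far have the bonds come, then? To answer that you need a measure: by bond order is meant the Wiberg bond order in the IAO basis, by charge the IAO charge, at B3LYP-D3(BJ)/def2-SVP. On that measure the saddle point has a bond order of 0.41 for C5-C1 at the transition state and a bond order of 0.15 for N3-C9. The two drawn double bonds stand there at a bond order of 1.37 for C5-N8 and a bond order of 1.49 for C1-C9. C5-C1 has covered 40% of the way to its product bond order, while N3-C9 has covered 15% of the way to its product bond order. The two forming bonds have made 27% of their change in bond order on average. The blind forecast that the transition state would be early holds: this is an early transition state.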